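How does this open chain close into two rings, and how high is the climb on the way?

Let us start with what the drawing tells us, before any energy comes in: `C[C:6](CCCC/[CH:2]=[CH:7]/[CH:5]=[CH2:4])=[CH2:3]>>C[C@@:6]12CCCC[C@@H:2]1[CH:7]=[CH:5][CH2:4][CH2:3]2`. C6 carries a methyl group and is joined by a double bond to C3, a methylene end. A chain of four methylene groups links C6 to C2. C2 carries one hydrogen and is joined by a double bond to C7. C7 is joined by a single bond to C5, and C5 by a double bond to C4, the other methylene end. Two bonds form, C4-C3 and C2-C6. C5-C7 rises to a double bond, while C4-C5, C7-C2 and C3-C6 each drop to a single bond. The step drawn here, read from left to right, is an intramolecular Diels-Alder reaction.

From these structures one would expect both new bonds to close in a single event, so the path should run in one stage. The forecaster reasoned that forming C2-C6 would create a quaternary centre at C6, so that bond should lag behind C4-C3. It judged that alkyl groups on both partners would give no strong polarisation, and that the transition state should sit midway. The forecaster thought that plain hydrocarbon partners and the new quaternary carbon would push the barrier up, and that the tether would offset part of this.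

Now for the path itself. Unless something else is named, an energy here is an electronic energy at B3LYP-D3(BJ)/def2-SVP in the gas phase and a barrier is counted from the minimum at the reactant end of the path. Bond orders are Wiberg bond orders in the IAO basis. Look at the atom pairs C4-C3 and C2-C6: 3% of the way along the stretch of the path in which the bonds change, the electronic energy at B3LYP-D3(BJ)/def2-SVP in the gas phase lies 12.7 kcal/mol above the minimum at the reactant end of the path; C4-C3 measures 2.67 Å (bond order 0.06), C2-C6 measures 2.79 Å (0.05).

Where does the transition state lie? The transition state comes at 43% of the stretch of the path in which the bonds change. As for its position, the blind forecast that the transition state would be central does not hold: judged by how far the bond changes have come at the transition state, 35% on average (under 40% early, over 60% late), the transition state is early; the per cent of the stretch says where it lies on the way, which is another measure.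

How high is the climb? The calculation puts it at a 28.7 kcal/mol barrier at ωB97M-V/def2-TZVP//B3LYP-D3(BJ)/def2-SVP in the gas phase, in electronic energy, above the minimum at the reactant end of the path, and at a 23.1 kcal/mol barrier at B3LYP-D3(BJ)/def2-SVP in the gas phase, in electronic energy, above the minimum at the reactant end of the path. The blind forecast of 27.0 kcal/mol for the barrier in electronic energy above the minimum at the reactant end of the path at B3LYP-D3(BJ)/def2-SVP in the gas phase lies 3.9 kcal/mol over the calculated value.

Do the two new bonds change together or one after the other? C4-C3 reaches half of its change at 49% of the stretch of the path in which the bonds change, and C2-C6 reaches half of its change at 56% of that stretch. The blind forecast that C4-C3 would change before C2-C6 along the path has the numbers leaning in its favour: they put C4-C3 ahead, though not by enough on every measure for a firm call.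

Regarding the course of the whole path, the forecast that the path would run in one stage holds: the path runs in one stage.

Now take C4-C3 and C2-C6 once more: 50% of the way along the stretch of the path in which the bonds change, the electronic energy at B3LYP-D3(BJ)/def2-SVP in the gas phase lies 22.3 kcal/mol above the minimum at the reactant end of the path; C4-C3 measures 2.11 Å (bond order 0.52), C2-C6 measures 2.36 Å (0.37). The path goes on beyond the point at 50% of that stretch: the energy there is still 57.7 kcal/mol above the minimum at the product end of the path. The step as a whole has a reaction energy of -35.4 kcal/mol at B3LYP-D3(BJ)/def2-SVP in the gas phase, in electronic energy, between the minima at the two ends of the path.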